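Notes to self on a blind forecast for one reaction step. What the forecaster could see: the two reactants `C[C:5](=O)[NH2:6]` and `C[C:8](O)=[C:7](C)C`, the product `C[C:5](=O)[C@@:8](C)(O)[C:7](C)(C)[NH2:6]`, and the list of bonds that change. What it could not see: any length, bond order or energy from the calculation.

Reading the drawn structures myself. C8-C5 forms and C7-N6 forms. C5-N6 breaks. C8-C7 drops to a single bond. The reacting atoms C5, N6, C7 and C8 make a ring of four atoms at the transition state, and the product side is one molecule.

Now the reasoning behind the guesses. The forecaster reasoned that a four-membered arrangement of the reacting atoms would be geometrically costly. It reasoned that the amide bond from carbon to nitrogen draws stability from delocalisation of nitrogen into the carbonyl group, and that breaking it should cost much. The forecaster expected the step to be close to thermoneutral, since it thought that the enol pi bond and the amide bond would be traded for two new sigma bonds. The forecaster concluded that the barrier should therefore be high. For the breaking bond it expected a clear stretch that would stop short of full separation. For the new bond to nitrogen it expected a distance that would still be long, because it thought nitrogen transfer would be less advanced than the new carbon-carbon bond. The forecaster judged that a nearly thermoneutral step should have a central transition state.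

The RGD1 data set reports no path followed from this saddle point at a DFT level; it assigned the saddle point to this reaction with a trained classifier. The saddle point and the energies are the set's: electronic energies at B3LYP-D3/TZVP in the gas phase, each side as the set optimised it, each molecule on its own. Ours, at B3LYP-D3(BJ)/def2-SVP on the set's geometries, are the bond orders (Wiberg, IAO basis) and the IAO charges.

Geometry of the four-atom ring comes up front in my notes. The optimised saddle point has C7-N6 at 2.10 Å at the transition state. On that distance: the forecast of 2.10 Å for C7-N6 came out exactly right, which counts as a hit. The amide bond appears in the same structure as C5-N6 at 1.56 Å. The forecast of 1.90 Å for C5-N6 came out 0.34 Å too long. The third changing distance is the carbon-carbon contact, C8-C5 at 1.86 Å.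

Bond orders next, bond by bond: C8-C5 stands at 59% of its change in bond order, and C7-N6 stands at 32% of its change in bond order. For the amide bond, C5-N6 stands at 33% of its change in bond order. Averaged, the three forming and breaking bonds have made 41% of their change in bond order on average. As for where the saddle point sits between the two sides, the blind forecast that the transition state would be central holds: the saddle point is central.

Energies close the notes. The two sides differ by a reaction energy that comes to -2.6 kcal/mol. For the back reaction the data set implies a reverse barrier above the product that comes to 57.2 kcal/mol. In the forward direction the calculation gives a barrier of 54.6 kcal/mol above the separate reactants. Against this number, the blind forecast of 45.0 kcal/mol for the barrier came out 9.6 kcal/mol too low.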